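`C/[N:5]=[N+:4](\C)[N-:3]C(=O)C(F)(F)F.CS[C:9]#[C:7]C`

The ring in which the bonds change holds five atoms at the saddle point, N3, N4 and N5 of the one molecule and C7 and C9 of the other, in the step `C/[N:5]=[N+:4](\C)[N-:3]C(=O)C(F)(F)F.CS[C:9]#[C:7]C>>CS[C:9]1=[C:7](C)[N:3](C(=O)C(F)(F)F)[N:4](C)[N:5]1C`. The step drawn here, read from left to right, is a 1,3-dipolar cycloaddition of an azimine to an alkyne.

What do the drawn structures say about the bonds? Two bonds form, N5-C9 and N3-C7. N5-N4 drops to a single bond. C9-C7 is drawn triple on the left and double on the right. C9 carries the sulfur with its methyl group, C7 carries a methyl group, and N3 carries the trifluoroacetyl group.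

Where do the geometries come from? The saddle point and the minima on both sides were optimised at B3LYP-D3(BJ)/def2-SVP, and every other level here is a single point on those geometries.

How high is the barrier, and what does each level give for this same saddle point? The level is B3LYP-D3(BJ)/def2-SVP in the gas phase and the energies are given in electronic energy, unless something else is named; a barrier is counted from the separated molecules. The calculation finds a barrier of 5.1 kcal/mol in electronic energy above the separated molecules at B3LYP-D3(BJ)/def2-SVP in the gas phase. The first of the single points brings a barrier of 17.2 kcal/mol in electronic energy above the separated molecules at B3LYP/def2-SVP//B3LYP-D3(BJ)/def2-SVP in the gas phase. Next comes a barrier of 12.5 kcal/mol in electronic energy above the separated molecules at B3LYP-D3(BJ)/def2-TZVP//B3LYP-D3(BJ)/def2-SVP in the gas phase. Another functional enters with a barrier of 8.6 kcal/mol in electronic energy above the separated molecules at M06-2X/6-31G(d)//B3LYP-D3(BJ)/def2-SVP in the gas phase. That functional with its other basis set yields a barrier of 15.4 kcal/mol in electronic energy above the separated molecules at M06-2X/def2-TZVP//B3LYP-D3(BJ)/def2-SVP in the gas phase. The remaining single point returns a barrier of 13.2 kcal/mol in electronic energy above the separated molecules at ωB97X-D/6-311+G(d,p)//B3LYP-D3(BJ)/def2-SVP in the gas phase.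

What about the two ends of the step? The optimised minima have a reaction energy in electronic energy between the separate, relaxed molecules of the two sides at B3LYP-D3(BJ)/def2-SVP in the gas phase that comes to -67.3 kcal/mol. In the same order of levels, the single points bring a reaction energy in electronic energy between the separate, relaxed molecules of the two sides at B3LYP/def2-SVP//B3LYP-D3(BJ)/def2-SVP in the gas phase that comes to -56.0 kcal/mol, and then a reaction energy in electronic energy between the separate, relaxed molecules of the two sides at B3LYP-D3(BJ)/def2-TZVP//B3LYP-D3(BJ)/def2-SVP in the gas phase that comes to -55.0 kcal/mol. The other functional has a reaction energy in electronic energy between the separate, relaxed molecules of the two sides at M06-2X/6-31G(d)//B3LYP-D3(BJ)/def2-SVP in the gas phase that comes to -70.3 kcal/mol, and with its other basis set a reaction energy in electronic energy between the separate, relaxed molecules of the two sides at M06-2X/def2-TZVP//B3LYP-D3(BJ)/def2-SVP in the gas phase that comes to -60.5 kcal/mol. The remaining level closes the series with a reaction energy in electronic energy between the separate, relaxed molecules of the two sides at ωB97X-D/6-311+G(d,p)//B3LYP-D3(BJ)/def2-SVP in the gas phase that comes to -64.7 kcal/mol.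

How far does each barrier lie from the one at the level of the geometry? For the dispersion term, at B3LYP-D3(BJ)/def2-SVP, in electronic energy, the D3(BJ) dispersion term lowers the barrier, counted from the separated molecules, by 12.0 kcal/mol. Taking the levels in the same order, in electronic energy in the gas phase, the change from B3LYP-D3(BJ)/def2-SVP to B3LYP-D3(BJ)/def2-TZVP//B3LYP-D3(BJ)/def2-SVP raises the barrier, counted from the separated molecules, by 7.4 kcal/mol. With the other functional, in electronic energy in the gas phase, the change from B3LYP-D3(BJ)/def2-SVP to M06-2X/6-31G(d)//B3LYP-D3(BJ)/def2-SVP raises the barrier, counted from the separated molecules, by 3.5 kcal/mol. For its other basis set, in electronic energy in the gas phase, the change from B3LYP-D3(BJ)/def2-SVP to M06-2X/def2-TZVP//B3LYP-D3(BJ)/def2-SVP raises the barrier, counted from the separated molecules, by 10.2 kcal/mol. For the remaining level, in electronic energy in the gas phase, the change from B3LYP-D3(BJ)/def2-SVP to ωB97X-D/6-311+G(d,p)//B3LYP-D3(BJ)/def2-SVP raises the barrier, counted from the separated molecules, by 8.1 kcal/mol.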